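Groups on the reacting atoms, straight off the drawing: `CC(C)C[C:4]#[N+:8][CH-:5]/[C:6](C)=[N:3]/C>>CC(C)C[c:4]1[n:3](C)[c:6](C)[cH:5][n:8]1`. The step drawn here, read from left to right, is a ring closure of a C-imidoyl nitrile ylide to an imidazole.

Left side: one open-chain molecule. C4 carries an isobutyl group, attached through its methylene carbon, and is triple-bonded to N8, which has the formal plus charge. N8 is joined to C5, a carbon with one hydrogen and the formal minus charge. Next to C5 sits C6, which carries a methyl group and is double-bonded to N3. N3 has a methyl group of its own.

Right side: one neutral molecule, with no formal charges, built on a five-membered ring. Going round it, the ring atoms are C4, N3, C6, C5 and N8. The new bond is C4-N3, and it closes the ring. No bond between the labelled atoms is gone. C6-N3 drops to a single bond, and C5-C6 rises to a double bond. C4-N8, triple on the left, is drawn as a double bond of the ring on the right. N3 now has three carbon neighbours: C4, C6 and its methyl carbon. N8 has two neighbours, C4 and C5, and carries no substituent.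

The two levels differ in how the energy is computed, not in the structures: the geometries are those of B3LYP-D3(BJ)/def2-SVP; electronic energies in the gas phase are used throughout; reaction energies are differences between the reactant and the product, each at its lowest located minimum. From B3LYP/def2-SVP to B3LYP-D3(BJ)/def2-SVP this step's reaction energy goes from -59.0 kcal/mol to -59.3 kcal/mol, a shift of -0.3 kcal/mol. For this class (43 counted steps), the median shift is -2.1 kcal/mol and eight of ten fall between -2.8 kcal/mol and -0.8 kcal/mol; this step, one of those counted, lies over that span. On a further step of the class, the class's rule gives that step's reaction energy at B3LYP-D3(BJ)/def2-SVP as the one at B3LYP/def2-SVP less 2.1 kcal/mol, give or take 1.3 kcal/mol, as far as that span reaches from the median; such a margin covers the move from one level to the other and says nothing of the error left at the second. Worked on this step, -59.0 kcal/mol less 2.1 kcal/mol makes -61.1 kcal/mol; at B3LYP-D3(BJ)/def2-SVP the calculation gives -59.3 kcal/mol; the difference, 1.8 kcal/mol, is outside the margin. With the geometries unchanged, a better level, ωB97M-V/def2-TZVP, gives this step a reaction energy of -66.6 kcal/mol.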